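Two reactions for these notes: the 2-chlorophenyl member, `O=[c:6]1[o:4][c:7](-c2ccccc2Cl)[n:8][s:2]1>>O=[C:6]=[O:4].Clc1ccccc1[C:7]#[N+:8][S-:2]`, and the methyl member, `C[c:7]1[n:8][s:2][c:6](=O)[o:4]1>>C[C:7]#[N+:8][S-:2].O=[C:6]=[O:4]`.

The pair shown is made of two reactions of a single class: each time, from left to right as drawn, a loss of carbon dioxide from a 1,3,4-oxathiazol-2-one to a nitrile sulfide.

The single change between the two: the group on C7 is 2-chlorophenyl in the 2-chlorophenyl member and methyl in the methyl member. On the left-hand side of each reaction stands one molecule, a five-membered ring of S2, C6, O4, C7 and N8, with a carbonyl oxygen on C6. On the right-hand side stand two molecules: carbon dioxide, built from C6, O4 and that carbonyl oxygen, and a nitrile sulfide, the chain C7, N8, S2. Both members change the same bonds. C7-O4 breaks and S2-C6 breaks, and the ring is gone. C6-O4, a single bond in the ring, rises to a double bond. C7-N8, a double bond in the ring, rises to a triple bond. The right-hand side also carries formal charges, plus on N8 and minus on S2. The changed group stands directly on C7, an atom whose bonds change: a ring carbon on the left, the nitrile carbon on the right. In the 2-chlorophenyl member the chlorine sits further off, on the phenyl ring carbon next to the one bonded to C7.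

Only the level changes; the reaction energies stay electronic and in the gas phase; reactants and products keep the structures optimised at B3LYP-D3(BJ)/def2-SVP, at whichever level their energy is computed; a reaction energy is, for both members, the difference between the separate, relaxed molecules of the two sides, left-hand side subtracted from right-hand side; which member has the lower, that is the more negative, reaction energy is said only for differences above 1.0 kcal/mol.

For the reaction energy at M06-2X/def2-TZVP the calculation returns 13.3 kcal/mol for the 2-chlorophenyl member and 17.3 kcal/mol for the methyl member, so that the 2-chlorophenyl member lies 4.0 kcal/mol lower.

The 2-chlorophenyl member has a reaction energy of 17.9 kcal/mol at ωB97M-V/def2-TZVP, the methyl member one of 21.6 kcal/mol; the two differ by 3.7 kcal/mol, with the 2-chlorophenyl member the lower.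

The difference, the methyl member's reaction energy less the 2-chlorophenyl member's, is what a formal exchange would cost or give: the methyl member's reaction forwards together with the 2-chlorophenyl member's backwards.

Between M06-2X/def2-TZVP and ωB97M-V/def2-TZVP the shifts in reaction energy are +4.6 kcal/mol for the 2-chlorophenyl member, +4.3 kcal/mol for the methyl member; with its sign, the difference is +4.0 kcal/mol before and +3.7 kcal/mol after the change, 0.3 kcal/mol apart.

From 157 reactions of this class 189 pairs were formed and counted: the median sizes are 4.6 kcal/mol for the shift of a reaction energy and 0.1 kcal/mol for the change of a difference; in eight pairs out of ten the change stays at 0.2 kcal/mol or less; ranking is possible at M06-2X/def2-TZVP for 49 pairs: at ωB97M-V/def2-TZVP the ranking comes out the same in 48, opposite in none, too close to call in 1; this pair is one of the pairs counted for the class.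

For one more pair from the class, the difference at M06-2X/def2-TZVP serves as the estimate at ωB97M-V/def2-TZVP, to within 0.2 kcal/mol eight times out of ten; in 48 of the 49 ranked pairs the lower member stays the same; a difference changes by 0.1 kcal/mol in the median, a reaction energy on its own shifts by 4.6 kcal/mol: at least twice as much; whether either level is right in itself, these counts do not say.

The rule, applied to this pair, misses by 0.3 kcal/mol, outside the 0.2 kcal/mol allowed; the 2-chlorophenyl member stays the lower member, at M06-2X/def2-TZVP and at ωB97M-V/def2-TZVP.

How often such an estimate holds was counted on some computed cases of the class; for further cases it may hold less often.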